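In `[CH:1]#[C:5][C:2](C)(C)[O:9][S@@:8](=O)C#N` the tertiary carbon C2 bears two methyl groups, an ethynyl group and the oxygen O9. The ethynyl group consists of C5, bonded to C2, and the terminal carbon C1, which carries one hydrogen. O9 links C2 to the sulfur S8, and S8 also carries a doubly bonded oxygen and a cyano group, with its configuration specified in the drawing. The product drawn is `C[C:2](C)=[C:5]=[CH:1][S:8](=O)(=[O:9])C#N`. As drawn, from left to right, this step is a [2,3] rearrangement of a propargyl sulfinate to an allenyl sulfone. The chain C1, C5, C2, O9, S8 has C1 and S8 as its two ends. The new bond C1-S8 forms, and C2-O9 breaks. At the saddle point these reacting atoms form a ring of five atoms. C5-C2 rises to a double bond, O9-S8 rises to a double bond, and the triple bond C1-C5 becomes a double bond. C5 now stands at the centre of an allene unit, C1 bears hydrogen and sulfur, and S8 bears two doubly bonded oxygens, the cyano group and C1. Counted from the reactant at its lowest located minimum: electronic energies, gas phase, geometries from B3LYP-D3(BJ)/def2-SVP throughout. This step's barrier is 32.2 kcal/mol at M06-2X/def2-TZVP and 30.4 kcal/mol at ωB97M-V/def2-TZVP: it moves by -1.8 kcal/mol. In its class 85 steps are computed alike, median move -2.7 kcal/mol; between -3.8 kcal/mol and -1.9 kcal/mol fall eight of ten moves: this step lies over the upper end of that span. The class's median added to the barrier at M06-2X/def2-TZVP estimates the barrier at ωB97M-V/def2-TZVP for a next step computed alike, 1.1 kcal/mol being the allowance: in the class itself that held for eight of ten or more of the steps. Taken as it is, this step's barrier at M06-2X/def2-TZVP misses the one at ωB97M-V/def2-TZVP by 1.8 kcal/mol; the sum with the median, 29.5 kcal/mol, is 0.9 kcal/mol off, within the allowance; the allowance is the longer of the span's two sides from the median, so a step beyond the end nearer the median can still lie within the allowance. This step belongs to the 85 steps counted.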